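Which bonds change when this nitrile ylide meets a cyano group, and how high is the climb on the way?

Let us go through it slowly. Two bonds have to be made in `N#Cc1cccc([C:8]#[N+:3][CH2-:4])c1.CCC[C:6]#[N:2]>>CCC[C:6]1=[N:2][CH2:4][N:3]=[C:8]1c1cccc(C#N)c1`: C8-C6 and C4-N2. The drawing shows no bond breaking outright.

Now read the left side atom by atom. C8 carries the aryl ring and is joined to N3, which has a positive formal charge. N3 is joined to C4, a methylene end with a negative formal charge. On the aryl ring sits a second cyano group, drawn alike on both sides. In the other molecule, C6 carries the propyl chain and is joined to N2 by a triple bond.

Then read the right side. The product `CCC[C:6]1=[N:2][CH2:4][N:3]=[C:8]1c1cccc(C#N)c1` holds a five-membered ring. Walk round it: C6 is joined to N2, N2 to C4, C4 to N3, N3 to C8, and C8 back to C6. C6-N2 is drawn there as a double bond, and so is C8-N3, which was also a triple bond on the left. The aryl ring stays on C8 and the propyl chain stays on C6.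

The step drawn here, read from left to right, is a 1,3-dipolar cycloaddition of a nitrile ylide to a cyano group.

All of this can be read off the drawing by anyone. For what happens along the path we need the calculation, and two conventions. The setting, unless another is named: electronic energy, B3LYP-D3(BJ)/def2-SVP, the gas phase, with a barrier measured from the complex of the two partners. By bond order is meant the Wiberg bond order in the IAO basis.

Where, along the stretch in which C8-C6 and C4-N2 change, does the transition state lie? The transition state lies at 39% of the stretch of the path in which the bonds change.

How high does that saddle point stand? The calculation gives a barrier of 14.4 kcal/mol at B3LYP-D3(BJ)/def2-SVP in the gas phase, in electronic energy, above the complex of the two partners. Beside it stands a barrier of 15.7 kcal/mol at ωB97M-V/def2-TZVP//B3LYP-D3(BJ)/def2-SVP in the gas phase, in electronic energy, above the complex of the two partners.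

How far have the two forming bonds come at that saddle point? The two forming bonds have made 24% of their change in bond order at the transition state, on average: by that measure (under 40% early, over 60% late) it is early; where it lies on the way, in per cent of the stretch, is another measure. The path runs in one stage.

What are the lengths and bond orders of C8-C6 and C4-N2 beyond the saddle point? 50% into the stretch of the path in which the bonds change, the electronic energy at B3LYP-D3(BJ)/def2-SVP in the gas phase stands at 12.5 kcal/mol above the complex of the two partners; C8-C6 is 2.18 Å long (bond order 0.41), C4-N2 is 2.14 Å long (0.39).

Now stay with the atoms C8 and C4, the two ends of the ylide that take up the new bonds. 100% into that stretch the energy stands at -37.9 kcal/mol; C8-C6 is 1.65 Å long (bond order 0.95), C4-N2 is 1.46 Å long (1.01).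

The point at 100% of that stretch is not the path's end: its energy stands 13.6 kcal/mol above the minimum at the product end of the path. The step has a reaction energy of -51.5 kcal/mol at B3LYP-D3(BJ)/def2-SVP in the gas phase, in electronic energy, between the minima at the two ends of the path.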